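Looking at `c1(ccc(-c2c(Cl)cc(Cl)cc2)cc1)-c1cc2SCCCN3[C@@H]4[C@@H](C[N:2](CCC[CH2:1][Br:9])C4)c(c1)c32>>c1c(-c2ccc(-c3cc4c5c(c3)[C@H]3[C@@H](N5CCCS4)C[N+:2]4(C3)CCC[CH2:1]4)cc2)c(Cl)cc(c1)Cl.[Br-:9]`, the forecaster thought of the price of charge. Read left to right, the step is a cyclisation in which an amine drives out bromide from its own chain. The reactant is neutral, and Br9 is bonded to C1, the terminal carbon of a four-carbon chain on N2. In the products N2 carries a positive charge and is bonded to C1, and Br9 is a bromide ion.

What has to be known to guess a barrier here? The forecaster reasoned that a neutral molecule must become a separated cation and anion. It reasoned that only attraction inside the developing ion pair could pay for that separation. What about the atoms that react? The forecaster judged N2 to be a fairly good nucleophile. It judged C1 to be a primary carbon, and it thought bromide a good leaving group. What of the tether? The forecaster thought that closing a five-membered ring should cost little, but it expected the tether to bend the angle at C1 and lose some overlap. From these points the forecaster inferred one figure for the barrier.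

And the geometry at the saddle point? The forecaster expected a late transition state with much charge on the bromine. It reasoned that such a state should have a strongly stretched C1-Br9 bond. It thought the forming N2-C1 bond should be fairly advanced and stretched past a normal single bond. It argued that the ring constraint should favour a somewhat tighter closure.

Each of these guesses needs a number of its own. Structures and energies were computed with OrbMol v2, a neural network potential. The measure is gas-phase electronic energy, from the reactant-side minimum, if nothing else is said. How high is the climb? The calculation arrives at a barrier of 23.7 kcal/mol. The blind guess of 24.0 kcal/mol for the barrier ended up 0.3 kcal/mol too high. What is the balance between the two sides? The computed answer is a reaction energy that comes to -6.8 kcal/mol between the two end minima, with the products together as an ion pair. The path started from one starting conformer.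

How much bonding does the saddle point hold for each changing bond? The Wiberg bond orders were taken from GFN2-xTB. Here the calculation places a bond order of 0.34 for N2-C1 at the saddle point beside a bond order of 0.54 for C1-Br9.

A length means little without a reference, so the carbon-bromine bond needs two values. Computed lengths begin with C1-Br9 measuring 1.95 Å at the path's start, beside C1-Br9 of length 2.50 Å in the transition structure. The forecast of 2.60 Å for C1-Br9 lay 0.10 Å too long. The N2-C1 bond is the next to ask about, and its reference lies in the product. The optimised structures give an N2-C1 separation of 1.50 Å at the end of the path, beside N2-C1 at 2.00 Å in the transition structure. The forecast of 2.05 Å for N2-C1 proved 0.05 Å too long. The potential stands in for ωB97M-V/def2-TZVPD.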